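Start from the drawing, `CS(=O)(=O)[N:3]=[N+:1]=[N-:9].O=C[CH:5]=[CH2:7]>>CS(=O)(=O)[N:3]1[N:1]=[N:9][CH2:7][C@@H:5]1C=O`: N3 carries the sulfonyl group, C5 carries the aldehyde group, and C7 is a bare methylene end. N9 is the terminal nitrogen of the azide, and N1 sits between N3 and N9.

The step drawn here, read from left to right, is a 1,3-dipolar cycloaddition of an azide to an alkene.

N3-C5 and N9-C7 are the two new bonds, while C5-C7 and N3-N1 each drop to a single bond. The product holds a five-membered ring of N3, N1, N9, C7 and C5.

The forecaster reasoned that the sulfonyl group would draw electron density from N3 and, mistakenly, that this would leave the nucleophilic character on N9; the nucleophilic end of an azide is the substituted nitrogen, here N3. The aldehyde group was expected to make C7 the electrophilic end. On the forecaster's view of N9, its pairing with C7 should lower the barrier below that of an unactivated azide with a plain alkene. The forecaster argued that the barrier would mainly reflect distortion of the azide from linearity and pyramidalization of the alkene carbons. On the same view of N9, a favourable frontier-orbital match should offset part of that cost. The forecaster reasoned that two pi bonds would be traded for two new sigma bonds to carbon. The step should be clearly downhill, and the sulfonyl group on the ring nitrogen should temper the gain slightly.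

A convention for these notes: unless something else is named, an energy here is an electronic energy at ωB97M-V/def2-TZVP on geometries from B3LYP-D3(BJ)/def2-SVP in the gas phase and a barrier is counted from the separated molecules.

The climb to the saddle point comes out as a 19.7 kcal/mol barrier at ωB97M-V/def2-TZVP//B3LYP-D3(BJ)/def2-SVP in the gas phase, in electronic energy, above the separated molecules. The blind forecast of 17.0 kcal/mol for the barrier in electronic energy above the separated molecules at ωB97M-V/def2-TZVP//B3LYP-D3(BJ)/def2-SVP in the gas phase lies 2.7 kcal/mol under the calculated value.

Now the other kinds of energy, one at a time. The first correction gives a 21.2 kcal/mol barrier at ωB97M-V/def2-TZVP//B3LYP-D3(BJ)/def2-SVP in the gas phase, in electronic energy with zero-point energy, above the separated molecules. Next comes a 20.4 kcal/mol barrier at ωB97M-V/def2-TZVP//B3LYP-D3(BJ)/def2-SVP in the gas phase, in enthalpy, above the separated molecules.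

The next quantity is the difference between the saddle point and the starting molecules on which a rate constant depends.

For this step the calculation has a 34.6 kcal/mol barrier at ωB97M-V/def2-TZVP//B3LYP-D3(BJ)/def2-SVP in the gas phase, in free energy (harmonic, 1 atm), above the separated molecules. The low-mode treatment gives a 34.7 kcal/mol barrier at ωB97M-V/def2-TZVP//B3LYP-D3(BJ)/def2-SVP in the gas phase, in free energy (low modes after Grimme, 1 atm), above the separated molecules. The change of standard state gives a 32.7 kcal/mol barrier at ωB97M-V/def2-TZVP//B3LYP-D3(BJ)/def2-SVP in the gas phase, in free energy (harmonic, 1 M), above the separated molecules. Both treatments at once give a 32.8 kcal/mol barrier at ωB97M-V/def2-TZVP//B3LYP-D3(BJ)/def2-SVP in the gas phase, in free energy (low modes after Grimme, 1 M), above the separated molecules.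

Next, the same structures with other methods. Side by side, the barrier in electronic energy above the separated molecules in the gas phase, always with the saddle point and the minima on both sides as optimised at B3LYP-D3(BJ)/def2-SVP, comes to 11.3 kcal/mol at B3LYP-D3(BJ)/def2-SVP, 18.0 kcal/mol at B3LYP/6-31G(d), 16.0 kcal/mol at ωB97X-D/def2-SVP, 21.8 kcal/mol at ωB97X-D/def2-TZVP and 19.7 kcal/mol at ωB97M-V/def2-TZVP. Set against the geometry's own level, from B3LYP-D3(BJ)/def2-SVP to B3LYP/6-31G(d)//B3LYP-D3(BJ)/def2-SVP the barrier, counted from the separated molecules, rises by 6.7 kcal/mol; both barriers are in electronic energy in the gas phase. In the same comparison, from B3LYP-D3(BJ)/def2-SVP to ωB97X-D/def2-SVP//B3LYP-D3(BJ)/def2-SVP the barrier, counted from the separated molecules, rises by 4.7 kcal/mol; both barriers are in electronic energy in the gas phase. Likewise, from B3LYP-D3(BJ)/def2-SVP to ωB97X-D/def2-TZVP//B3LYP-D3(BJ)/def2-SVP the barrier, counted from the separated molecules, rises by 10.5 kcal/mol; both barriers are in electronic energy in the gas phase.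

Solvent comes last. For toluene, going from the gas phase to a conductor-like polarizable continuum model of toluene at B3LYP-D3(BJ)/def2-SVP, in electronic energy, raises the barrier, counted from the separated molecules, by 1.7 kcal/mol. With the second model of toluene, going from the gas phase to the SMD (solvation model based on density) continuum model of toluene at B3LYP-D3(BJ)/def2-SVP, in electronic energy, moves the barrier, counted from the separated molecules, by 0.5 kcal/mol: the two values count as about the same. For acetonitrile, going from the gas phase to a conductor-like polarizable continuum model of acetonitrile at B3LYP-D3(BJ)/def2-SVP, in electronic energy, raises the barrier, counted from the separated molecules, by 3.1 kcal/mol. With the second model of acetonitrile, going from the gas phase to the SMD (solvation model based on density) continuum model of acetonitrile at B3LYP-D3(BJ)/def2-SVP, in electronic energy, raises the barrier, counted from the separated molecules, by 1.4 kcal/mol.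

The step ends with a reaction energy of -9.8 kcal/mol at B3LYP-D3(BJ)/def2-SVP in the gas phase, in electronic energy, between the minima at the two ends of the path. It also has a reaction energy of -16.5 kcal/mol at ωB97M-V/def2-TZVP//B3LYP-D3(BJ)/def2-SVP in the gas phase, in electronic energy, between the minima at the two ends of the path. The calculation adds a reaction energy of -26.1 kcal/mol at ωB97M-V/def2-TZVP//B3LYP-D3(BJ)/def2-SVP in the gas phase, in electronic energy, between the separate, relaxed molecules of the two sides. The blind forecast of -26.0 kcal/mol for the reaction energy in electronic energy between the separate, relaxed molecules of the two sides at ωB97M-V/def2-TZVP//B3LYP-D3(BJ)/def2-SVP in the gas phase lies 0.1 kcal/mol over the calculated value and counts as a hit.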